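`Br[C:4]#[N+:8][O-:2].C/[CH:3]=[N:1]/C>>C[C@@H:3]1[O:2][N:8]=[C:4](Br)[N:1]1C`

`[CH:4]#[N+:8][O-:2].C/[CH:3]=[N:1]/C>>C[C@@H:3]1[O:2][N:8]=[CH:4][N:1]1C`

Each of the two reactions drawn here, read from left to right, is a 1,3-dipolar cycloaddition of a nitrile oxide to an imine.

The single change between the two structures is the group on C4 of the nitrile oxide: a bromine atom in the bromo member, a hydrogen atom in the hydrogen member. In each nitrile oxide, C4 is triply bonded to N8, which carries the positive formal charge and is bonded to O2, the bearer of the negative one. The imine partner is the same in both members: C3 is doubly bonded to N1, each of these two atoms carries a methyl group, and C3 also carries a hydrogen atom. Two bonds form in both reactions, C4-N1 and O2-C3, and none breaks as drawn. C4-N8 becomes a double bond, and N1-C3 drops to a single bond. The varied group stands directly on C4, a reacting atom that gains a bond. Each product is a neutral five-membered ring running C3, O2, N8, C4, N1, with the varied group on C4, methyl groups on C3 and N1, and a stereocentre at C3.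

No structure is optimised anew in the solvent model: the geometries are the gas-phase ones; electronic energy and the level B3LYP-D3(BJ)/def2-SVP hold for every barrier here; a gap is called only where it is larger than 1.0 kcal/mol; either member's barrier starts from the separated molecules. In the gas phase the barrier is 4.6 kcal/mol for the bromo member and 9.1 kcal/mol for the hydrogen member: the two lie 4.5 kcal/mol apart, and the bromo member has the lower barrier. In a conductor-like polarizable continuum model of acetonitrile, the bromo member has a barrier of 6.1 kcal/mol and the hydrogen member one of 10.6 kcal/mol: the bromo member has the lower one, by 4.5 kcal/mol. The change from the gas phase to the conductor-like model of acetonitrile moves the bromo member's barrier by +1.5 kcal/mol and the hydrogen member's by +1.5 kcal/mol; the gap, the hydrogen member's barrier less the bromo member's, stays at +4.5 kcal/mol: no move, to the tenth. Across 67 counted pairs of 59 reactions in this class, a gap moves by 0.4 kcal/mol in the median where a barrier moves by 2.5 kcal/mol (sizes alone), and by 1.6 kcal/mol or less in eight pairs of ten; counted over the 56 pairs whose gap is called in the gas phase: the same order in the conductor-like model of acetonitrile in 51, the other order in none, too close to call in 5; this pair is one of those counted. For a further pair of this class, the estimate of the gap in the conductor-like model of acetonitrile is the gap in the gas phase, to within 1.6 kcal/mol in eight cases of ten; against a gap's 0.4 kcal/mol, a barrier's own median move is 2.5 kcal/mol: twice as much or more; what is counted is how the change of medium carries through a pair, not the error of the continuum model. This pair's own move of the gap, 0.0 kcal/mol, lies within the 1.6 kcal/mol of eight in ten; the order of the two holds, with the bromo member the lower in the gas phase as in the conductor-like model of acetonitrile.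

How often such an estimate holds was counted on some computed cases of the class; for further cases it may hold less often.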